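The reaction as drawn is `C[C:4]1=[CH:2][C@@H:9](c2ccncc2)[O:1]1>>C[C:4](/[CH:2]=[CH:9]/c1ccncc1)=[O:1]`, and it has a methyl group on C4 and a pyridine ring on C9, attached through the ring carbon opposite the nitrogen. C2 bears a single hydrogen, and so does C9.

The step drawn here, read from left to right, is a four-electron ring opening of a 2H-oxete.

What is the molecule on the left? The reactant `C[C:4]1=[CH:2][C@@H:9](c2ccncc2)[O:1]1` holds a four-membered ring made of O1, C4, C2 and C9. Its one carbon-carbon double bond is C4-C2, so O1 is an ether oxygen of an enol type, bonded to an alkene carbon on one side and to the saturated carbon C9 on the other. C9 is a stereocentre.

What is the molecule on the right? The product `C[C:4](=[O:1])/[CH:2]=[CH:9]/c1ccncc1` is an open-chain methyl ketone with C4 as its carbonyl carbon and O1 as its carbonyl oxygen. It has an alkene between C2 and C9, drawn with the trans arrangement, and C9 is a stereocentre no longer.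

Which bonds change? O1-C9 breaks, and that single break opens the ring. No bond forms between atoms that were apart on the left. O1-C4 rises to a double bond. C2-C9 rises to a double bond. C4-C2 drops to a single bond.

A reaction energy here is the product side's energy less the reactant side's, taken between the reactant and the product, each at its lowest located minimum; energies, geometries and harmonic frequencies alike come from B3LYP-D3(BJ)/def2-SVP, gas phase; the class is one in which one molecule becomes another.

This step's reaction energy: -30.8 kcal/mol in electronic energy, -31.1 kcal/mol with zero-point energy; the correction is -0.3 kcal/mol.

The correction is a change in zero-point energy, the energy that every vibration keeps even at absolute zero: no molecule is gained or lost here, so the correction reflects stiffer or softer vibrations, not more or fewer of them.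

Taking every class together, over 14,077 computed steps in which one molecule becomes another, none larger than 26 non-hydrogen atoms, around a median of 0.0 kcal/mol, four in five of the corrections lie from -0.9 kcal/mol to +1.8 kcal/mol; a step of an unknown class can go by its electronic reaction energy alone, give or take 1.8 kcal/mol.

-0.5 kcal/mol is the median correction of 319 counted steps of this one class; four in five of them lie from -0.9 kcal/mol to -0.2 kcal/mol; the step told here stands inside that range.

The class's rule gives a further step's reaction energy with zero-point energy as its electronic reaction energy less 0.5 kcal/mol, give or take 0.4 kcal/mol, that range's farthest reach from its median; what the margin covers is the correction's spread, not the error of a reaction energy.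

On this step the coarser rule adds nothing: -30.8 kcal/mol against -31.1 kcal/mol computed, 0.3 kcal/mol apart, inside the coarser rule's margin of 1.8 kcal/mol.

The class's rule yields -30.8 kcal/mol less 0.5 kcal/mol, that is -31.3 kcal/mol, and leaves 0.2 kcal/mol to the computed -31.1 kcal/mol: inside the class's margin of 0.4 kcal/mol; here the class's rule comes nearer.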